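`[Cu:2]<-1(<-[CH:4](=[CH2:1]1)Cc1ccc(OC(c2ccccn2)=O)c(OC)c1)(<-[P:3](c1ccccc1)(c1ccccc1)c1ccccc1)[B:5]1OC(C(O1)(C)C)(C)C`

The pinacol ring on B5, a five-membered ring holding both oxygens on boron, and the benzyl group on C4 look identical on both sides of this step: `[Cu:2]<-1(<-[CH:4](=[CH2:1]1)Cc1ccc(OC(c2ccccn2)=O)c(OC)c1)(<-[P:3](c1ccccc1)(c1ccccc1)c1ccccc1)[B:5]1OC(C(O1)(C)C)(C)C>>[Cu:2](<-[P:3](c1ccccc1)(c1ccccc1)c1ccccc1)[C@H:4]([CH2:1][B:5]1OC(C)(C)C(C)(C)O1)Cc1ccc(OC(c2ccccn2)=O)c(c1)OC`

The benzene ring of that benzyl group carries a methoxy group and, on the neighbouring ring carbon, a picolinate ester, which ends in a six-membered pyridine ring. That whole tail stays away from Cu2 in the drawing.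

Now the left side, starting at the metal. Arrows mark atoms through which ligands lend electrons to the metal, and arrows from neighbouring carbons stand together for one side-on hold. The ligands of Cu2 at the start include triphenylphosphine, alongside B5 of the pinacol ring and the alkene C4-C1. C1 is the terminal carbon of that alkene, and C4 is the carbon carrying the benzyl group.

The drawing shows an insertion of an alkene into a copper-boron bond that leaves copper on the inner carbon.

Which atoms move? By the drawing, C1-B5 forms while Cu2-B5 and Cu2-C1 break. On the right side, Cu2 keeps P3 and sits on C4, which is now a stereocentre carrying a hydrogen, the benzyl group and C1. C1 is a methylene group with B5 on it.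

Three questions come up here. Does the opposite orientation of the alkene enter these notes? The direction of addition was set by the drawing and not found by the calculation, and the direction that puts Cu2 on C1 is not told here. Does the ester or the pyridine ring get a turn? No other reactive group of the molecule was examined. Which spin state applies? The complex was treated as a singlet at all three points.

The source of both geometries and energies is OrbMol v2, a neural network potential; OrbMol v2 imitates ωB97M-V/def2-TZVPD, and a small network trained at that level on like steps corrected geometries and energies alike.

Now the shape at the three points. Has Cu2 let go of B5 by the saddle point? Cu2-B5 is 2.04 Å in the first minimum and 2.05 Å in the transition state. And does C1 stay on Cu2 that long? Cu2-C1 stands at 1.98 Å in the transition structure, against 2.09 Å in the first minimum and 3.01 Å in the second minimum. What happens on the benzyl-bearing carbon? Cu2-C4 runs from 2.17 Å in the first minimum to 2.00 Å at the saddle and to 1.96 Å in the second minimum. What becomes of the alkene? C4-C1 goes from 1.37 Å through 1.48 Å at the transition state to 1.56 Å. Does P3 stay on the metal throughout? Cu2-P3 runs from 2.28 Å in the first minimum to 2.17 Å at the saddle point and to 2.22 Å in the second minimum. How long is the new bond? In the second minimum C1-B5 comes to 1.56 Å. The saddle-point length of C1-B5 is left out, as the method fixes it less well.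

Last, the energies.

Counting starts at the starting form, in gas-phase electronic energy.

The first minimum faces a climb of 14.0 kcal/mol to the saddle point.

The path was traced from one starting conformer.

The second minimum sits 14.6 kcal/mol below the first. That leaves 28.6 kcal/mol for the reverse step. The electronic energies hold no zero-point energy.

Only this step of the cycle was computed.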